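A: Here is the step as drawn: `CC[N:5](/[CH:9]=[N:3]/C(C)(C)C)[C:8](C)=O>>CC/[N:5]=[CH:9]/[N:3](C(C)(C)C)[C:8](C)=O`. On the left, N5 carries an ethyl group and an acetyl group, whose carbonyl carbon is C8. N3 carries a tert-butyl group, and C9, with its one hydrogen, links the two nitrogens.

B: Which bonds change?

A: C8-N3 forms and C8-N5 breaks. N5-C9 rises to a double bond, and C9-N3 drops to a single bond. As drawn, from left to right, this step is a 1,3-shift of an acyl group between the two nitrogens of an amidine.

B: What would someone with only the drawing expect for the climb?

A: The forecaster pictured the lone pair on N3 attacking C8. It reasoned that conjugation with N5 would damp the electrophilicity of C8. The forecaster thought the tert-butyl group on N3 would hinder that approach. The forecaster assumed that the cyclic transition state would be costly. The forecaster argued that the amidine framework would hold the two nitrogens close together. It reasoned that the migration would keep part of the conjugation.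

B: And the far end of the path?

A: The forecaster judged the two minima to be electronically very similar. It reasoned that the difference would come from the acetyl group sharing N3 with the tert-butyl group. That group should also force the amide out of planarity, so the product should lie above the reactant.

B: Now the calculation. How are its energies to be read?

A: Unless the sentence names something else, read every energy as electronic energy at ωB97M-V/def2-TZVP on geometries from B3LYP-D3(BJ)/def2-SVP in the gas phase and every barrier as measured from the minimum at the reactant end of the path. The calculation finds a 37.3 kcal/mol barrier at ωB97M-V/def2-TZVP//B3LYP-D3(BJ)/def2-SVP in the gas phase, in electronic energy, above the minimum at the reactant end of the path.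

B: The blind forecast of 28.0 kcal/mol for the barrier in electronic energy above the minimum at the reactant end of the path at ωB97M-V/def2-TZVP//B3LYP-D3(BJ)/def2-SVP in the gas phase came out 9.3 kcal/mol too low. How does the climb look at other levels?

A: Level after level on the same structures (the saddle point and the minima on both sides, from B3LYP-D3(BJ)/def2-SVP), the barrier in electronic energy above the minimum at the reactant end of the path in the gas phase reads 36.6 kcal/mol at B3LYP-D3(BJ)/def2-SVP, 37.8 kcal/mol at B3LYP/6-31G(d), 35.0 kcal/mol at PBE0-D3(BJ)/def2-SVP, 35.1 kcal/mol at PBE0-D3(BJ)/def2-TZVP and 37.3 kcal/mol at ωB97M-V/def2-TZVP.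

B: How far does each stand from the level of the geometries?

A: Taking them in turn, with B3LYP-D3(BJ)/def2-SVP as the reference, B3LYP/6-31G(d)//B3LYP-D3(BJ)/def2-SVP gives a barrier, counted from the minimum at the reactant end of the path, that is 1.2 kcal/mol higher, in electronic energy in the gas phase. Next, with B3LYP-D3(BJ)/def2-SVP as the reference, PBE0-D3(BJ)/def2-SVP//B3LYP-D3(BJ)/def2-SVP gives a barrier, counted from the minimum at the reactant end of the path, that is 1.6 kcal/mol lower, in electronic energy in the gas phase. Then, with B3LYP-D3(BJ)/def2-SVP as the reference, PBE0-D3(BJ)/def2-TZVP//B3LYP-D3(BJ)/def2-SVP gives a barrier, counted from the minimum at the reactant end of the path, that is 1.5 kcal/mol lower, in electronic energy in the gas phase.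

B: Where does the step lead?

A: The path ends at a 6.3 kcal/mol reaction energy at ωB97M-V/def2-TZVP//B3LYP-D3(BJ)/def2-SVP in the gas phase, in electronic energy, between the minima at the two ends of the path. The same minima give a 6.8 kcal/mol reaction energy at B3LYP-D3(BJ)/def2-SVP in the gas phase, in electronic energy, between the minima at the two ends of the path.

B: The blind forecast of 4.0 kcal/mol for the reaction energy in electronic energy between the minima at the two ends of the path at ωB97M-V/def2-TZVP//B3LYP-D3(BJ)/def2-SVP in the gas phase came out 2.3 kcal/mol too low.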